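Formyl member: `[CH:6]#[N+:7][CH2-:1].C[C:3](C=O)=[CH2:8]>>C[C@:3]1(C=O)[CH2:1][N:7]=[CH:6][CH2:8]1`. Acetamido member: `[CH:6]#[N+:7][CH2-:1].CC(=O)N[C:3](C)=[CH2:8]>>CC(=O)N[C@@:3]1(C)[CH2:1][N:7]=[CH:6][CH2:8]1`. One class holds both reactions shown: taken from left to right as drawn, either one is a 1,3-dipolar cycloaddition of a nitrile ylide to an alkene.

One swap separates the two: where the formyl member has a formyl group on C3, the acetamido member has an acetamido group, tied to C3 through its nitrogen. Left-hand side, both members: two separate molecules. One is the nitrile ylide, the same in both, a three-atom chain C6, N7, C1 with a positive formal charge on N7 and a negative one on C1. The other is the alkene, with C8 as its methylene end and C3 as its substituted end. Right-hand side: one molecule, a five-membered ring running C3, C1, N7, C6, C8 and back to C3, with no formal charges. Note for later: two new bonds, C6-C8 forms and C1-C3 forms, and these close the ring. Nothing breaks as drawn. C8-C3 drops to a single bond, and the carbon-nitrogen triple bond of the ylide is a double bond in the ring. The changed group sits directly on an atom whose bonds change: on C3 as an alkene carbon on the left, on C3 as a ring carbon joined to C1 and C8 on the right.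

Reactants and products keep their gas-phase structures, and the solvent model is applied to these in a single-point calculation; reaction energies are ranked with their signs, the more negative being the lower, and not ranked at 1.0 kcal/mol or less apart; one definition serves both members: right-hand side less left-hand side, taken between the separate, relaxed molecules of the two sides; only the medium changes; the reaction energies stay electronic and at B3LYP-D3(BJ)/def2-SVP. Taken in the gas phase, the reaction energy is -65.7 kcal/mol in the formyl member's case and -66.8 kcal/mol in the acetamido member's, so that the acetamido member lies 1.1 kcal/mol lower. The formyl member has a reaction energy of -65.5 kcal/mol in a conductor-like polarizable continuum model of acetonitrile, the acetamido member one of -66.3 kcal/mol; neither is named as the lower, since 0.8 kcal/mol is too close to call. Run the acetamido member's reaction forwards and the formyl member's backwards, on paper: the energy of that exchange is the acetamido member's reaction energy less the formyl member's. The shifts from the gas phase to the conductor-like model of acetonitrile are +0.2 kcal/mol (the formyl member) and +0.5 kcal/mol (the acetamido member): the difference goes from -1.1 kcal/mol to -0.8 kcal/mol, a change of 0.3 kcal/mol. For 149 pairs from 176 reactions of the class, this change of medium shifts a reaction energy by 0.5 kcal/mol and the difference within a pair by 0.4 kcal/mol, median sizes; in eight pairs out of ten the difference changes by at most 0.6 kcal/mol; of 115 pairs with a lower member in the gas phase, that member is still the lower in the conductor-like model of acetonitrile in 111, the other one in none, and the call is too close in 4; this pair was itself counted. Given a further pair from this class, the difference in the gas phase serves as the estimate in the conductor-like model of acetonitrile, to within 0.6 kcal/mol eight times out of ten; in 111 of the 115 ranked pairs the lower member stays the same; for a single reaction energy the median shift is 0.5 kcal/mol, above the difference's 0.4 kcal/mol yet under two times that; the accuracy of the continuum model is not what these counts test. For this pair the rule is off by 0.3 kcal/mol, a miss within the 0.6 kcal/mol that covers eight pairs in ten; the acetamido member lies lower in the gas phase, while in the conductor-like model of acetonitrile no lower member can be named.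

How often such an estimate holds was counted on some computed cases of the class; for further cases it may hold less often.

With the geometries unchanged, a better level, ωB97M-V/def2-TZVP, gives gas-phase reaction energies of -72.7 kcal/mol for the formyl member and -75.0 kcal/mol for the acetamido member. In acetonitrile, by the same solvent shifts as above, they become -72.5 kcal/mol for the formyl member and -74.5 kcal/mol for the acetamido member, so there the acetamido member has the lower reaction energy.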